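In `O=C1CC[N+:9](=[CH2:5])[N-:3]1.C[Se][CH:4]=[CH2:6]>>C[Se][C@H:4]1[CH2:5][N:9]2CCC(=O)[N:3]2[CH2:6]1`, a carbonyl group stands next to N3 and a methylseleno group sits on C4. The step drawn here, read from left to right, is a 1,3-dipolar cycloaddition of an azomethine imine to an alkene.

What are the two molecules on the left? The azomethine imine `[CH2:5]=[N+:9]1CCC(=O)[N-:3]1` is a five-membered ring of a carbonyl carbon, two methylene carbons and the bonded nitrogens N3 and N9. N9 carries the formal positive charge and a double bond to the exocyclic methylene carbon C5. N3 carries the formal negative charge and is bonded to the carbonyl carbon. The alkene `[CH2:6]=[CH:4][Se]C` has C4, which also bears one hydrogen, doubly bonded to the terminal methylene carbon C6.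

What stands on the right? The product `C[Se][C@H:4]1[CH2:5][N:9]2CCC(=O)[N:3]2[CH2:6]1` is a neutral molecule with two five-membered rings that share both nitrogens. One is the ring of the azomethine imine, with N3 and N9 now uncharged. The other is new and runs through C4, C5, N9, N3 and C6. C4 is a stereocentre in the drawing.

Which bonds differ between the two sides? New on the product side, C5-C4 forms, and N3-C6 forms. Gone are the two double bonds: C5-N9 drops to a single bond, and C4-C6 drops to a single bond.

Each reaction energy is taken between the separate, relaxed molecules of the two sides; the geometries come from B3LYP-D3(BJ)/def2-SVP and stay the same at both levels; all energies are electronic energies in the gas phase. At B3LYP-D3(BJ)/def2-SVP this step's reaction energy is -43.0 kcal/mol; at ωB97M-V/def2-TZVP it is -46.3 kcal/mol; that is a shift of -3.3 kcal/mol. Over 494 counted steps of this class, the median shift is -2.0 kcal/mol, with eight of ten between -2.9 kcal/mol and -0.6 kcal/mol; this step, one of those counted, lies under that span. With a further step of this class in hand, take 2.0 kcal/mol off the value at B3LYP-D3(BJ)/def2-SVP, and the result estimates that step's reaction energy at ωB97M-V/def2-TZVP, with a margin of 1.4 kcal/mol, as far as that span reaches from the median; the margin tells how well the one level can stand in for the other in this class, not how accurate either is; in this class the margin exceeds half of the median shift (1.4 kcal/mol against 2.0 kcal/mol): eight of ten counted steps shift the same way, by anything from -2.9 kcal/mol to -0.6 kcal/mol, so the rule gives the direction rather than the size. For this step the rule yields -43.0 kcal/mol less 2.0 kcal/mol, that is -45.0 kcal/mol; the value computed at ωB97M-V/def2-TZVP is -46.3 kcal/mol, 1.3 kcal/mol away, inside the margin; taken over unchanged, the value at B3LYP-D3(BJ)/def2-SVP would lie 3.3 kcal/mol from the one at ωB97M-V/def2-TZVP; a step beyond the span's end nearer the median can still lie inside the margin, which is the span's longer side.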